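`CC(C)(C)O[C:5](/[CH:3]=[CH:2]\[CH:9]=[CH2:7])=[CH2:6]`

Groups first. A tert-butoxy group sits on C5, bonded through its oxygen, and it is the one substituent on the carbon chain of `CC(C)(C)O[C:5](/[CH:3]=[CH:2]\[CH:9]=[CH2:7])=[CH2:6]`. C5 itself carries no hydrogen. Its two carbon neighbours are C6, a methylene end, and C3, which carries one hydrogen. The other end of the chain is C7, a second methylene end, joined to C9. C6 and C7 each hold two hydrogens and are each bonded to one chain neighbour. The tert-butoxy group stands on the atom next to C6 and has no bond to C7.

Reading along the chain gives C6, C5, C3, C2, C9, C7: six carbons in a row, with three double bonds alternating with two single bonds. C2 and C9 carry one hydrogen each. The middle double bond is drawn cis, with C5 and C9 on the same side of it. The three methyl groups of the tert-butyl part hang on one carbon, and none of the bonds in that group change.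

The whole change is `CC(C)(C)O[C:5](/[CH:3]=[CH:2]\[CH:9]=[CH2:7])=[CH2:6]>>CC(C)(C)O[C:5]1=[CH:3][CH:2]=[CH:9][CH2:7][CH2:6]1`. The new bond C7-C6 forms between the two methylene ends, so the chain closes on itself. Going round from there, C5-C6 drops to a single bond, C3-C5 rises to a double bond, C2-C3 drops to a single bond, C9-C2 rises to a double bond and C7-C9 drops to a single bond.

The product `CC(C)(C)O[C:5]1=[CH:3][CH:2]=[CH:9][CH2:7][CH2:6]1` has a six-membered ring, all carbon, with two double bonds in it. The tert-butoxy group stays on C5, now a ring carbon double-bonded to C3. C6 and C7 are two neighbouring methylene groups of the ring, and C3, C2 and C9 each keep their one hydrogen.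

As drawn, this reaction is a 6 pi electrocyclic ring closure; a card of that class is counted over 39 such reactions that we have computed ourselves, each with a path that joins its two ends; all of them start from a 2-substituted hexatriene. A barrier counts from the minimum at the reactant end of the path; all energies are electronic, at ωB97M-V/def2-TZVP//B3LYP-D3(BJ)/def2-SVP in the gas phase. On the card the middle eight tenths of the barriers run from 21.2 kcal/mol to 24.1 kcal/mol, around a median of 22.8 kcal/mol. The card's test on itself: each member is left out in turn and given the median of the others; the mean absolute error is 1.0 kcal/mol, and 90% of the estimates lie within two kcal/mol. The card's estimate for this reaction, made without it, comes to 22.8 kcal/mol. The barrier from the calculation itself is 23.4 kcal/mol. This barrier lies inside the span in which eight of ten of the card's barriers lie. At 0.6 kcal/mol too low, the estimate's miss is about as large as the card's mean error of 1.0 kcal/mol. At the saddle point, C7-C6 measures 2.27 Å to 2.29 Å in eight of ten of the card's reactions, 2.28 Å by the card's estimate and 2.26 Å in the calculation. The saddle point is central, judged by how far the bond changes have come.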